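The forecaster thought first of a fragmentation through a ring of six reacting atoms, with three closed-shell fragments leaving at once. What can be read off the drawing before anything is trusted? The reactant is `CCCNC(C)=O`, written with labels as `C[C:9](=O)[NH:4][CH2:1][CH2:3][CH3:7]`. H7 sits on the terminal carbon C7 and has to travel to the carbonyl carbon C9. C7-H7 breaks and C9-H7 forms. C3-C1 breaks, and N4-C9 breaks. What remains is `[CH2:7]=[CH2:3]` from C7 and C3, `[CH2:1]=[NH:4]` from C1 and N4, and `C[CH:9]=O` from C9 with its new hydrogen.

The forecaster reasoned that the reactant would have to pay for three broken bonds and would recover only part of that cost in two new pi bonds and one new bond to hydrogen. It thought that the amide bond N4-C9 would be stiffer than an ordinary bond between carbon and nitrogen, and that stretching it would therefore be costly. The forecaster judged that the methyl group at C7 would give up its hydrogen with no help from any neighbour. From this the forecaster expected a barrier of corresponding height. It pictured the migrating hydrogen as roughly midway between its two carbons at the saddle point, with C7-H7 stretched accordingly. The forecaster assumed that N4-C9 would by then be on its way to rupture. With both in mind, the forecaster concluded that the transition state would lie in the middle of the path.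

What has to be known to test this? The geometry of the saddle point comes up at once. The calculation gives 1.24 Å for C9-H7 and 1.70 Å for C7-H7 and 2.47 Å for C3-C1 and 1.54 Å for N4-C9 at the transition state. Where did these bonds start? The calculation puts C7-H7 measuring 1.10 Å at the reactant end of the path, beside N4-C9 measuring 1.37 Å. On the position of the hydrogen between its two carbons, C9-H7 at the transition state, 1.24 Å, is shorter than C7-H7, 1.70 Å.

Lengths alone do not say how much bonding is left, and a convention is needed for that: by bond order is meant the Wiberg bond order in the IAO basis, by charge the IAO charge, at B3LYP-D3(BJ)/def2-SVP. On that footing, the bond order of C7-H7 at the transition state, 0.22, and that of C3-C1, 0.23, are about the same. The amide bond is the next to ask about, and the calculation finds that the bond order of N4-C9 at the transition state, 0.79, is larger than that of C3-C1, 0.23. How far has each bond come? C7-H7 has made 77% of its change in bond order at the transition state, and N4-C9 has made 36% of its change in bond order. For the ring as a whole, on average the four forming and breaking bonds stand at 65% of their change in bond order. Does the fragmentation pause anywhere? By the calculation, the path has a single stage, and along the path C3-C1 changes before N4-C9. What moves at the saddle point itself? The calculation finds a single imaginary frequency of 556i cm-1, and C7-H7 makes up 64% of the stretching of the four forming and breaking bonds in the imaginary mode.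

Now the energies, which need their own convention: unless something else is named, an energy here is an electronic energy at ωB97M-V/def2-TZVP on geometries from B3LYP-D3(BJ)/def2-SVP in the gas phase, and a barrier is counted from the minimum at the reactant end of the path. How much does the answer depend on the functional? According to the calculation, the same saddle point gives a barrier in electronic energy above the minimum at the reactant end of the path in the gas phase of 92.5 kcal/mol at B3LYP-D3(BJ)/def2-SVP, 95.8 kcal/mol at M06-2X/def2-TZVP and 96.9 kcal/mol at ωB97M-V/def2-TZVP. And where does the path end? The calculation gives a reaction energy of 64.3 kcal/mol in electronic energy between the minima at the two ends of the path at ωB97M-V/def2-TZVP//B3LYP-D3(BJ)/def2-SVP in the gas phase.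

That leaves the guesses, one by one. On the height of the climb: the blind forecast of 68.0 kcal/mol for the barrier in electronic energy above the minimum at the reactant end of the path at ωB97M-V/def2-TZVP//B3LYP-D3(BJ)/def2-SVP in the gas phase came out 28.9 kcal/mol too low. On the bond from the methyl carbon to the hydrogen: the blind forecast of 1.40 Å for C7-H7 at the transition state came out 0.30 Å too short. On the amide bond: the forecast of 2.00 Å for N4-C9 came out 0.46 Å too long. On the place of the saddle point along the path: the blind forecast that the transition state would be central does not hold: the saddle point is late.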